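Start with what sits around the reacting atoms. In the azide `Clc1ccccc1[N:4]=[N+:9]=[N-:3]`, N4 carries the ortho-chlorophenyl ring, N9 is the middle nitrogen and N3 is the free end. In the cyclopropene `C[C:6]1=[CH:1]C1`, C6 carries the methyl group, C1 carries only a hydrogen, and both are tied to the same methylene carbon of the three-membered ring. N4-C1 forms and N3-C6 forms, and the double bonds C1-C6 and N4-N9 each drop to a single bond. The product `C[C@@]12C[C@@H]1N(c1ccccc1Cl)N=N2` keeps the small ring as a cyclopropane, joined along one edge to a new ring that holds all three nitrogens. At the transition state the reacting atoms form a ring of five atoms.

The forecaster reasoned that a double bond locked inside a three-membered ring is weak and eager to become saturated. It reasoned that this should make the climb easier than for an ordinary alkene and should also make the reaction release much more energy. The forecaster thought that the aryl group with its chlorine would help the azide pair up with the alkyl-substituted alkene. The orientation, with the aryl-bearing nitrogen going to the unsubstituted carbon, was expected to cost nothing extra, and the methyl group was expected to matter only slightly.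

To put numbers on this a convention is needed: the level is ωB97M-V/def2-TZVP//B3LYP-D3(BJ)/def2-SVP in the gas phase and the energies are given in electronic energy, unless something else is named; a barrier is counted from the separated molecules. For the saddle point the calculation finds a barrier in electronic energy above the separated molecules at ωB97M-V/def2-TZVP//B3LYP-D3(BJ)/def2-SVP in the gas phase that comes to 14.0 kcal/mol. On the height of that climb, the blind forecast of 13.0 kcal/mol for the barrier in electronic energy above the separated molecules at ωB97M-V/def2-TZVP//B3LYP-D3(BJ)/def2-SVP in the gas phase was 1.0 kcal/mol too low, which counts as a hit. The overall change from azide and cyclopropene to the bicyclic product is a reaction energy in electronic energy between the separate, relaxed molecules of the two sides at ωB97M-V/def2-TZVP//B3LYP-D3(BJ)/def2-SVP in the gas phase that comes to -57.3 kcal/mol. The blind forecast of -55.0 kcal/mol for the reaction energy in electronic energy between the separate, relaxed molecules of the two sides at ωB97M-V/def2-TZVP//B3LYP-D3(BJ)/def2-SVP in the gas phase was 2.3 kcal/mol too high.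

That barrier is one of several correct figures for the same saddle point. The two partners can settle into a complex, and starting the count there leaves a barrier in electronic energy above the complex of the two partners at ωB97M-V/def2-TZVP//B3LYP-D3(BJ)/def2-SVP in the gas phase that comes to 19.3 kcal/mol. The other thing that can be changed is the method applied to the fixed geometries: keeping the structures of the saddle point and of the minima on both sides as B3LYP-D3(BJ)/def2-SVP gave them, the barrier in electronic energy above the separated molecules in the gas phase is 9.0 kcal/mol at B3LYP-D3(BJ)/def2-SVP, 13.9 kcal/mol at M06-2X/6-311+G(d,p), 16.8 kcal/mol at M06-2X/def2-TZVP, 16.1 kcal/mol at ωB97X-D/def2-TZVP and 14.0 kcal/mol at ωB97M-V/def2-TZVP.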